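`c1coc(/[CH:5]=[CH:1]\[O:7][CH2:8][C:2]#[CH:6])c1`

The step has to make the bond C5-C6 and break the bond O7-C8, and it is drawn as `c1coc(/[CH:5]=[CH:1]\[O:7][CH2:8][C:2]#[CH:6])c1>>c1coc([C@H:5]([CH:6]=[C:2]=[CH2:8])[CH:1]=[O:7])c1`. The step drawn here, read from left to right, is a propargyl Claisen-type [3,3]-sigmatropic rearrangement to an allene. The reactant is an ether: O7 carries C8 on one side and the alkene carbon C1 on the other. C1 is double-bonded to C5, each of these two carbons bears one hydrogen, and C5 also bears a furan ring through the ring carbon next to the ring oxygen. As drawn, O7 and the furan ring stand on the same side of the C5-C1 double bond. C8 is a methylene carbon joined to C2, and C2 is triple-bonded to C6, a terminal carbon with one hydrogen. In the product O7 is bound to C1 alone. C1-O7 rises to a double bond and C5-C1 drops to a single bond; C1 is now an aldehyde carbon. C8-C2 rises to a double bond. C2-C6 is triple in the reactant and double in the product; C6, C2 and C8 now form the allene, with a methylene end at C8. C5 carries four different groups: hydrogen, the furan ring, the aldehyde carbon C1 and the allene carbon C6; it is drawn as a stereocentre with one configuration. By reaction energy is meant the difference between the reactant and the product, each at its lowest located minimum; the geometries come from B3LYP-D3(BJ)/def2-SVP and stay the same at both levels; electronic energies in the gas phase are used throughout. For this step the calculation gives a reaction energy of -16.0 kcal/mol at B3LYP/def2-SVP and of -17.4 kcal/mol at B3LYP-D3(BJ)/def2-SVP; the shift is -1.4 kcal/mol. Among the 197 steps counted for this class, the median shift is -1.7 kcal/mol and eight of ten fall between -3.2 kcal/mol and -0.1 kcal/mol; this step is among those counted and lies inside that span. For a further step in this class, the class's rule gives its reaction energy at B3LYP-D3(BJ)/def2-SVP as the one at B3LYP/def2-SVP less 1.7 kcal/mol, usually to within 1.6 kcal/mol, that span's farthest reach from its median; the margin tells how well the one level can stand in for the other in this class, not how accurate either is. Worked on this step, -16.0 kcal/mol less 1.7 kcal/mol makes -17.7 kcal/mol; the calculation at B3LYP-D3(BJ)/def2-SVP has -17.4 kcal/mol, 0.3 kcal/mol away, inside the margin.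

How often such an estimate holds was counted on some computed cases of the class; for further cases it may hold less often.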